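Begin at the reactant end of the path, before any bond has started to change. There is one molecule to look at, a ketone, and the step as drawn runs `Fc1ccccc1[C:2]1=[CH:6][CH2:1][C:4](=[O:8])[CH2:7]1>>[O+:8]#[C-:4].Fc1ccccc1[C:2]([CH:6]=[CH2:1])=[CH2:7]`. As drawn, from left to right, this step is a cheletropic loss of carbon monoxide from a cyclic ketone to a diene.

When I get a drawing of this kind, I walk round the ring and note what stands on each atom. The starting material, `[O:8]=[C:4]1[CH2:1][CH:6]=[C:2](c2ccccc2F)[CH2:7]1`, has a ring of five carbon atoms. C4 is the carbonyl carbon, double-bonded to O8, and it carries no hydrogen. On one side it is bonded to C1, a methylene group, and on the other to C7, a second methylene group. C1 is bonded to C6, which carries one hydrogen. C6 is double-bonded to C2, and C2 is bonded to C7, which brings us back round to C4.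

C2 carries the only substituent on the ring, a fluorophenyl group, with the fluorine on the aromatic carbon next to the one bonded to C2. The two methylene groups therefore have different neighbours: C1 stands next to C6 with its hydrogen, and C7 stands next to C2 with its fluorophenyl group.

Now for the bookkeeping. Two bonds break, C1-C4 and C7-C4, and these are the two that hold the carbonyl carbon in the ring. C4 leaves with O8 as `[C-:4]#[O+:8]`. The link C4-O8 is drawn as a double bond in the ketone and as a triple bond in the small product.

The other four ring carbons stay bonded as an open chain, in the order C1, C6, C2, C7, and this chain is the diene `[CH2:1]=[CH:6][C:2](=[CH2:7])c1ccccc1F`. In it, C1-C6 rises to a double bond, C2-C7 rises to a double bond, and C6-C2 drops to a single bond. C1 and C7 become the two methylene ends of the diene, while C6 and C2 are its inner carbons. The fluorophenyl group stays on C2 throughout, and the aromatic ring has no bond on the list of changes. So one molecule goes in and two come out, and all the bond changes lie within the five ring atoms and O8.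

At B3LYP-D3(BJ)/def2-SVP in the gas phase: electronic energies, counted from the minimum at the reactant end of the path; a bond's progress is the share made of its change in Wiberg bond order between the path's two ends. 55.6 kcal/mol is the barrier, +32.2 kcal/mol the reaction energy. The saddle point has C1-C4 at 2.18 Å (bond order 0.38) and C7-C4 at 2.06 Å (bond order 0.45). On the mean the two breaking bonds have come 57% of their way at the saddle point; the 333 steps of its class computed alike show a median of 58%, eight of ten between 56% and 60%: this step lies at the lower edge of that span, within a point of its end. Of these steps the half with a reaction energy of +28.4 kcal/mol or under has its saddle points at a median of 57%, the other half at 58%: within a point of each other: in this class the two halves do not part; this step is of the more uphill half. Three classes, computed alike and ordered by their median reaction energies, each with that median and, behind it, the median of how far the bonds have come at its saddle points: a 1,3-dipolar cycloaddition of a nitrone to an alkyne, 223 steps: -43.3 kcal/mol, 31%; a transfer of two hydrogens from an amine borane to a carbonyl group, 97 steps: -15.3 kcal/mol, 38%; this step's class, 333 steps: +28.4 kcal/mol, 58%. Eight of ten or more of the steps of this step's class keep within 2 points of its median; allow for as much on a next step of the class. This step's reaction energy is better taken from ωB97M-V/def2-TZVP, which on the same geometries gives +26.9 kcal/mol. At ωB97M-V/def2-TZVP the median reaction energy for this step's class would be about +24 kcal/mol in place of +28.4 kcal/mol.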